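The ring of atoms in which the bonds change, five of them at the saddle point, belongs to this reaction: `c1ccc([N+:1](=[CH2:3])[O-:4])cc1.N#CC[CH:8]=[CH2:6]>>N#CC[C@@H:8]1[O:4][N:1](c2ccccc2)[CH2:3][CH2:6]1`. Its members are N1, C3, C6, C8 and O4. On the left stand two partners. One carries a chain of three atoms, O4, N1 and C3, with a phenyl group on N1. As drawn, N1 bears the formal positive charge and O4 the formal negative charge, and C3 is a methylene carbon joined to N1 by a double bond. The other partner is a terminal alkene: C6 is its methylene end, and C8 is the inner alkene carbon, which also bears a cyanomethyl group.

Reading the two sides against each other, two bonds must form. C3-C6 forms between the two methylene carbons named above. O4-C8 forms between the oxygen and the inner alkene carbon. C3-N1 drops to a single bond, and C6-C8 drops to a single bond. N1-O4 is drawn as a single bond on both sides. No atom leaves: everything in the two partners reappears in the product.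

The product is a saturated ring of five atoms, running O4, N1, C3, C6, C8 and back to O4. Both formal charges are gone from the drawing. The phenyl group stays on N1, and the cyanomethyl group stays on C8, which is now a stereocentre next to the ring oxygen. The phenyl ring and the cyano group are drawn alike on both sides of the arrow. The transition state is endo.

No structure was relaxed in a solvent: each number there rests on single points at the gas-phase geometries and is set against the gas phase; energies are electronic, at B3LYP-D3(BJ)/def2-SVP, the barrier counted from the complex of the two partners; 0.5 kcal/mol or less counts as about the same. The calculation gives this step a barrier of 13.1 kcal/mol in the gas phase. In acetonitrile the conductor-like model raises the barrier by 0.1 kcal/mol and SMD lowers it by 0.6 kcal/mol: the first counts as about the same as in the gas phase. In toluene the conductor-like model raises the barrier by 0.1 kcal/mol and SMD lowers it by 0.2 kcal/mol: both count as about the same as in the gas phase. Between the two solvents in the conductor-like model the barrier differs by 0.0 kcal/mol, which counts as about the same. By charge is meant the IAO charge. The labelled atoms are the nitrogen N1, the methylene carbon C3 and the oxygen O4 of one partner and the alkene carbons C6 and C8 of the other; at them C3-C6 forms, O4-C8 forms, C3-N1 drops to a single bond, C6-C8 drops to a single bond, and N1-O4 is drawn single on both sides. Signs aside, the labelled atoms bear 0.24 e less charge at the transition state than at the reactant end of the path. In every 100 steps computed alike whose labelled atoms bear over 0.10 e less charge, signs aside, at the transition state, acetonitrile in the conductor-like model lowers the barrier in 31, raises it in 34 and leaves it about the same in 35: this step belongs to the 35 with about the same barrier; in SMD acetonitrile lowers this step's barrier.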